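What does this step do to its atoms, and what margin do I keep on a further step of its class? Let us begin at the reacting atoms of `COC(OC)[C:6](=O)[O:5]/[CH:7]=[CH:8]\[CH:1]=[N:4]\C>>COC(OC)[C:6](=O)[N:4](C)/[CH:1]=[CH:8]\[CH:7]=[O:5]`: on the left, C6 is a carbonyl carbon that bears a dimethoxymethyl group and is bonded to O5, while N4 carries a methyl group and is double-bonded to C1. The step drawn here, read from left to right, is a 1,5-shift of an acyl group from oxygen to nitrogen. The molecule on the left is an enol ester and an imine in a single open chain: O5 is bonded to C7, C7 is double-bonded to C8, and C8 is single-bonded to C1. Each of C7, C8 and C1 carries one hydrogen. The molecule on the right is an amide and an aldehyde in a single open chain, with a carbon-carbon double bond between the two ends. Its nitrogen, N4, has three carbon partners: the methyl carbon, C1 and C6. Its aldehyde carbon is C7. N4-C6 is the new bond on the product side, and O5-C6 is gone: C6 passes from O5 to N4. Along the chain, C1-C8 rises to a double bond and C7-O5 rises to a double bond. N4-C1 drops to a single bond, and C8-C7 drops to a single bond. The geometries come from B3LYP-D3(BJ)/def2-SVP and stay the same at both levels; reaction energies are differences between the reactant and the product, each at its lowest located minimum; electronic energies in the gas phase are used throughout. For this step the calculation gives a reaction energy of -12.1 kcal/mol at B3LYP-D3(BJ)/def2-SVP and of -8.8 kcal/mol at ωB97M-V/def2-TZVP: the reaction energy shifts by +3.3 kcal/mol. Over 156 counted steps of this class, shifts run from +0.7 kcal/mol to +3.4 kcal/mol in eight cases of ten, with a median of +2.6 kcal/mol; this step is among those counted and lies inside that span. With a further step of this class in hand, the estimate of the reaction energy at ωB97M-V/def2-TZVP is the value at B3LYP-D3(BJ)/def2-SVP plus 2.6 kcal/mol, usually to within 1.9 kcal/mol (how far that span reaches from its median); that margin is on the change of level alone. Worked on this step, -12.1 kcal/mol plus 2.6 kcal/mol makes -9.5 kcal/mol; the calculation at ωB97M-V/def2-TZVP has -8.8 kcal/mol; the difference, 0.7 kcal/mol, is inside the margin.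

How often such an estimate holds was counted on some computed cases of the class; for further cases it may hold less often.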